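A: Two bonds have to break in `CCCc1ccc(-[c:3]2[n:6][s:9][c:1](=O)[o:2]2)cc1>>CCCc1ccc([C:3]#[N+:6][S-:9])cc1.O=[C:1]=[O:2]`: C3-O2 and S9-C1. As drawn, from left to right, this step is a loss of carbon dioxide from a 1,3,4-oxathiazol-2-one to a nitrile sulfide.

B: Read the ring for me. What stands in it as drawn?

A: Five atoms: C3, N6, S9, C1 and O2. C3 carries the benzene ring with its propyl group, and C1 carries the oxygen outside the ring. Once those two bonds are gone, the ring has opened and two molecules stand apart.

B: And the bonds that stay?

A: C1-O2 rises to a double bond in the carbon dioxide. C3-N6 is drawn as a triple bond in the other product, with a positive formal charge on N6 and a negative one on S9.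

B: On which geometries do the energies stand?

A: The saddle point and the minima on both sides were optimised at B3LYP-D3(BJ)/def2-SVP in the gas phase. Every other level here is a single point on those geometries.

B: Then two questions. How high is the barrier at the geometry's own level, and how far does the number differ from level to level?

A: Barriers are counted from the reactant at its lowest located minimum; unless something else is named they are given in electronic energy, in the gas phase, at B3LYP-D3(BJ)/def2-SVP. On that footing the calculation arrives at a barrier in electronic energy above the reactant at its lowest located minimum at B3LYP-D3(BJ)/def2-SVP in the gas phase that comes to 33.5 kcal/mol. For the step as a whole, the computed value is a reaction energy of 14.5 kcal/mol in electronic energy between the separate, relaxed molecules of the two sides at B3LYP-D3(BJ)/def2-SVP in the gas phase.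

B: Start the single points with B3LYP/6-31G(d). What comes out?

A: That name brings a barrier in electronic energy above the reactant at its lowest located minimum at B3LYP/6-31G(d)//B3LYP-D3(BJ)/def2-SVP in the gas phase that comes to 34.1 kcal/mol. Beside it stands a reaction energy of 10.2 kcal/mol in electronic energy between the separate, relaxed molecules of the two sides at B3LYP/6-31G(d)//B3LYP-D3(BJ)/def2-SVP in the gas phase. In electronic energy in the gas phase, the change from B3LYP-D3(BJ)/def2-SVP to B3LYP/6-31G(d)//B3LYP-D3(BJ)/def2-SVP moves the barrier, counted from the reactant at its lowest located minimum, by 0.6 kcal/mol, which counts as about the same.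

B: Next, the same basis set with B3LYP-D3(BJ)/6-31G(d)?

A: Here the saddle point stands at a barrier in electronic energy above the reactant at its lowest located minimum at B3LYP-D3(BJ)/6-31G(d)//B3LYP-D3(BJ)/def2-SVP in the gas phase that comes to 33.9 kcal/mol. The two sides come out with a reaction energy of 15.0 kcal/mol in electronic energy between the separate, relaxed molecules of the two sides at B3LYP-D3(BJ)/6-31G(d)//B3LYP-D3(BJ)/def2-SVP in the gas phase. In electronic energy in the gas phase, the change from B3LYP-D3(BJ)/def2-SVP to B3LYP-D3(BJ)/6-31G(d)//B3LYP-D3(BJ)/def2-SVP moves the barrier, counted from the reactant at its lowest located minimum, by 0.4 kcal/mol, which counts as about the same.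

B: Now another name and another basis set: what of M06-2X/6-311+G(d,p)?

A: On those same geometries the calculation yields a barrier in electronic energy above the reactant at its lowest located minimum at M06-2X/6-311+G(d,p)//B3LYP-D3(BJ)/def2-SVP in the gas phase that comes to 37.6 kcal/mol. For the whole step there is a reaction energy of 15.3 kcal/mol in electronic energy between the separate, relaxed molecules of the two sides at M06-2X/6-311+G(d,p)//B3LYP-D3(BJ)/def2-SVP in the gas phase. In electronic energy in the gas phase, the change from B3LYP-D3(BJ)/def2-SVP to M06-2X/6-311+G(d,p)//B3LYP-D3(BJ)/def2-SVP raises the barrier, counted from the reactant at its lowest located minimum, by 4.1 kcal/mol.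

B: And ωB97X-D/6-311+G(d,p), on that same basis set?

A: This one brings a barrier in electronic energy above the reactant at its lowest located minimum at ωB97X-D/6-311+G(d,p)//B3LYP-D3(BJ)/def2-SVP in the gas phase that comes to 37.6 kcal/mol. Its value for the step is a reaction energy of 14.5 kcal/mol in electronic energy between the separate, relaxed molecules of the two sides at ωB97X-D/6-311+G(d,p)//B3LYP-D3(BJ)/def2-SVP in the gas phase. In electronic energy in the gas phase, the change from B3LYP-D3(BJ)/def2-SVP to ωB97X-D/6-311+G(d,p)//B3LYP-D3(BJ)/def2-SVP raises the barrier, counted from the reactant at its lowest located minimum, by 4.1 kcal/mol.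

B: One name remains, ωB97M-V/def2-TZVP. What does it say of the saddle point?

A: The calculation has a barrier in electronic energy above the reactant at its lowest located minimum at ωB97M-V/def2-TZVP//B3LYP-D3(BJ)/def2-SVP in the gas phase that comes to 41.0 kcal/mol. The step itself stands at a reaction energy of 21.7 kcal/mol in electronic energy between the separate, relaxed molecules of the two sides at ωB97M-V/def2-TZVP//B3LYP-D3(BJ)/def2-SVP in the gas phase. In electronic energy in the gas phase, the change from B3LYP-D3(BJ)/def2-SVP to ωB97M-V/def2-TZVP//B3LYP-D3(BJ)/def2-SVP raises the barrier, counted from the reactant at its lowest located minimum, by 7.5 kcal/mol.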